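Which bonds are new and which are gone in `[N-:3]=[N+:7]=[O:4].CC[C:5](C(=O)OC)=[CH2:1]>>CC[C@:5]1(C(=O)OC)[O:4][N:7]=[N:3][CH2:1]1`?

On the alkene `[CH2:1]=[C:5](CC)C(=O)OC`, C5 carries an ethyl group and a methyl ester group, and C1 is a methylene end with two hydrogens. The other molecule, `[N-:3]=[N+:7]=[O:4]`, is a chain of three atoms: N7 stands in the middle with a formal positive charge, N3 is one end with a formal negative charge, and O4 is the other end.

The step drawn here, read from left to right, is a 1,3-dipolar cycloaddition of nitrous oxide to an alkene.

The product `CC[C@@:5]1(C(=O)OC)[CH2:1][N:3]=[N:7][O:4]1` is a single ring of five atoms, running C5, O4, N7, N3, C1 and back to C5. Two bonds are new on the product side: O4-C5 and N3-C1. O4-N7 drops to a single bond, and C5-C1 drops to a single bond. No atom leaves its partner, and every atom of both molecules ends in the one product. N3 and N7 are joined by a double bond in the ring and carry no formal charge there. C5 ends bonded to O4, C1, the ethyl group and the ester carbon, and the product is drawn with one defined configuration at that atom. C1 ends bonded to N3, C5 and its two hydrogens.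

The energies are electronic, in the gas phase; only the level of the energy changes: the geometries are those of B3LYP-D3(BJ)/def2-SVP; each reaction energy is taken between the separate, relaxed molecules of the two sides. The reaction energy of this step is -5.5 kcal/mol at B3LYP-D3(BJ)/def2-SVP, -1.5 kcal/mol at B3LYP-D3(BJ)/def2-TZVP, a shift of +4.0 kcal/mol. Over 152 counted steps of this class, the median shift is +4.0 kcal/mol and eight of ten fall between +3.4 kcal/mol and +4.7 kcal/mol; among those counted, this step lies inside that span. For a further step of this class, its reaction energy at B3LYP-D3(BJ)/def2-SVP plus 4.0 kcal/mol stands for the one at B3LYP-D3(BJ)/def2-TZVP, allowing 0.7 kcal/mol, that span's farthest reach from its median; the margin tells how well the one level can stand in for the other in this class, not how accurate either is. Worked on this step, -5.5 kcal/mol plus 4.0 kcal/mol makes -1.5 kcal/mol: the value at B3LYP-D3(BJ)/def2-TZVP, to the tenth.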